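The forecaster could see the structures, the bonds that change, the level and the medium. It could see no number of the calculation.

What stood in front of it? The step as drawn is `CN(C)C(=O)[C:1]1=[C:8](C)[CH2:3][S@@:6](=O)[O:4][CH2:5]1>>CN(C)C(=O)[C:1]([C:8](C)=[CH2:3])=[CH2:5].O=[S:6]=[O:4]`.

The step drawn here, read from left to right, is a retro-hetero-Diels-Alder loss of sulfur dioxide from a sultine to a diene.

What does the ring hold? It has six atoms: C1, C8, C3, S6, O4 and C5. C1 and C8 share the double bond. C1 carries the dimethylamide group and C8 a methyl group. C3 links C8 to sulfur, and C5 links C1 to the ring oxygen, while S6 also carries an oxygen outside the ring. Two bonds break, C3-S6 and C5-O4. On the product side C3-C8 rises to a double bond, C1-C5 rises to a double bond, O4-S6 rises to a double bond, and C8-C1 drops to a single bond. The two products are the diene `C=C(C)C(=C)C(=O)N(C)C` and sulfur dioxide, `O=S=O`.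

What might the structures promise? The forecaster reasoned that the expelled sulfur dioxide would be a very stable fragment. It argued that the weak carbon-sulfur bond would favour fragmentation as well. The forecaster guessed a figure for the barrier from these two points.

The lengths came next in its thinking. The forecaster judged that the long, weak carbon-sulfur bond should stretch far beyond its resting length. It thought the shorter, stiffer carbon-oxygen bond would stretch less.

The forecaster expected a transition state roughly midway between reactant and product. It reasoned that the diene conjugation would be only partly developed there, and that both leaving bonds would be partly broken.

How long do the two breaking bonds get? The sulfur end runs from a C3-S6 distance of 1.89 Å at the reactant end of the path to a C3-S6 distance of 2.26 Å at the transition state.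

The forecast of 2.45 Å for C3-S6 was 0.19 Å too long.

The oxygen end runs from a C5-O4 distance of 1.44 Å at the reactant end of the path to a C5-O4 distance of 1.98 Å at the transition state.

The forecast of 2.05 Å for C5-O4 was 0.07 Å too long, which counts as a hit. The guess that the carbon-oxygen bond would stretch less than the carbon-sulfur bond does not hold: it stretches more.

What has happened to the bonding around the ring? By bond order is meant the Wiberg bond order in the IAO basis, by charge the IAO charge, at B3LYP-D3(BJ)/def2-SVP. The optimised saddle point carries a C3-C8 bond order of 1.37 at the transition state, a C1-C5 bond order of 1.39 and a C8-C1 bond order of 1.37. Within the departing fragment stands an O4-S6 bond order of 1.09. The ring oxygen shows O4 with a charge of -0.56 e at the reactant end of the path and then O4 with a charge of -0.69 e at the transition state. The sulfur shows S6 with a charge of 1.24 e at the reactant end of the path and then S6 with a charge of 1.26 e at the transition state.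

How far have the two breaking bonds come? The bond order of C3-S6 at the transition state, 0.44, and that of C5-O4, 0.39, are about the same. C3-S6 has made 52% of its change in bond order at the transition state, and C5-O4 has made 58% of its change in bond order. On average the two breaking bonds stand at 55% of their change in bond order. Along the path C5-O4 and C3-S6 change together, and the computed structure has a synchronicity of 0.95 at the transition state.

The blind forecast that the transition state would be central holds: this is a central transition state. The path runs in one stage.

The energies remain. Here the level is M06-2X/def2-TZVP//B3LYP-D3(BJ)/def2-SVP in the gas phase, energies are told in electronic energy and a barrier is measured from the minimum at the reactant end of the path, save where something else is named. The path computed for this step runs through the exo saddle point.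

How far apart do the two ends of the path lie? The calculation gives a reaction energy of 7.3 kcal/mol in electronic energy between the minima at the two ends of the path at M06-2X/def2-TZVP//B3LYP-D3(BJ)/def2-SVP in the gas phase.

What does a surrounding medium do to the climb? Going from the gas phase to the SMD (solvation model based on density) continuum model of acetonitrile at B3LYP-D3(BJ)/def2-SVP, in electronic energy, moves the barrier, counted from the reactant at its lowest located minimum, by 0.1 kcal/mol: the two values count as about the same. Going from the gas phase to the SMD (solvation model based on density) continuum model of toluene at B3LYP-D3(BJ)/def2-SVP, in electronic energy, moves the barrier, counted from the reactant at its lowest located minimum, by 0.1 kcal/mol: the two values count as about the same.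

Last comes the height of the climb across the functionals.

Keeping the structures of the saddle point and of the minima on both sides as B3LYP-D3(BJ)/def2-SVP gave them, the barrier in electronic energy above the minimum at the reactant end of the path in the gas phase is 18.6 kcal/mol at B3LYP-D3(BJ)/def2-SVP, 15.2 kcal/mol at B3LYP-D3(BJ)/def2-TZVP, 21.2 kcal/mol at PBE0-D3(BJ)/def2-TZVP, 24.2 kcal/mol at ωB97M-V/def2-TZVP and 24.7 kcal/mol at M06-2X/def2-TZVP. The blind forecast of 24.0 kcal/mol for the barrier in electronic energy above the minimum at the reactant end of the path at M06-2X/def2-TZVP//B3LYP-D3(BJ)/def2-SVP in the gas phase was 0.7 kcal/mol too low, which counts as a hit.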